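The dipole `O=C1CC[N+:7](=[CH2:1])[N-:3]1` has a methylene end, C1, doubly bonded to the ring nitrogen N7, which bears the formal positive charge. N7 is bonded to N3, which bears the formal negative charge and is also bonded to the ring carbonyl carbon. The alkene `C[C:8]([N+](=O)[O-])=[CH2:2]` has two different ends: C2 is a plain methylene carbon, and C8 carries both the nitro group and a methyl group.

The reactive ends can pair in two ways. One pairing is drawn as `O=C1CC[N+:7](=[CH2:1])[N-:3]1.C[C:8]([N+](=O)[O-])=[CH2:2]>>C[C@:8]1([N+](=O)[O-])[CH2:1][N:7]2CCC(=O)[N:3]2[CH2:2]1`. There C1-C8 forms and N3-C2 forms. The other pairing is drawn as `O=C1CC[N+:7](=[CH2:1])[N-:3]1.C[C:8]([N+](=O)[O-])=[CH2:2]>>C[C@@:8]1([N+](=O)[O-])[N:3]2C(=O)CC[N:7]2[CH2:1][CH2:2]1`. There C1-C2 forms and N3-C8 forms. In both, C1-N7 drops to a single bond, and C2-C8 drops to a single bond. Each pairing can pass through an endo or an exo transition state, named for the nitro group. This gives four paths: the endo substituted carbon at carbon path, the exo substituted carbon at carbon path, the endo substituted carbon at nitrogen path and the exo substituted carbon at nitrogen path. Each name says what the substituted carbon C8 bonds to, carbon C1 or nitrogen N3.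

The forecaster reasoned that C1 would be the electrophilic end of the dipole and N3 the nucleophilic end. The nitro group should make C2 the site that nucleophiles attack, and negative charge should gather on C8 in the transition state. The forecaster expected that N3 would bond to C2 and C1 to C8, and that both carbon paths would lie below both nitrogen paths. The forecaster argued that an endo nitro group would meet repulsion from the carbonyl group next to N3, and that a methyl group would cost less in that place. The forecaster expected that exo would lie below endo in each pairing, and that the endo substituted carbon at nitrogen path would be the worst of the four.

The setting, unless another is named: electronic energy, ωB97M-V/def2-TZVP//B3LYP-D3(BJ)/def2-SVP, the gas phase, with a barrier measured from the separated molecules. The blind forecast that the barriers would rise in the order the exo substituted carbon at carbon path, the endo substituted carbon at carbon path, the exo substituted carbon at nitrogen path and the endo substituted carbon at nitrogen path does not hold: in rising order of the barrier in electronic energy above the separated molecules at ωB97M-V/def2-TZVP//B3LYP-D3(BJ)/def2-SVP in the gas phase: the endo substituted carbon at carbon path, 2.9 kcal/mol, and the endo substituted carbon at nitrogen path, 2.9 kcal/mol, about the same; the exo substituted carbon at nitrogen path, 5.9 kcal/mol, and the exo substituted carbon at carbon path, 6.5 kcal/mol, about the same.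

Within the endo pair, the barrier in electronic energy above the separated molecules at ωB97M-V/def2-TZVP//B3LYP-D3(BJ)/def2-SVP in the gas phase of the endo substituted carbon at nitrogen path and that of the endo substituted carbon at carbon path lie 0.0 kcal/mol apart, which counts as about the same. The endo substituted carbon at nitrogen path and the endo substituted carbon at carbon path lie too close to name a winner. Within the pairing at nitrogen, the barrier in electronic energy above the separated molecules at ωB97M-V/def2-TZVP//B3LYP-D3(BJ)/def2-SVP in the gas phase of the endo substituted carbon at nitrogen path lies 3.0 kcal/mol below that of the exo substituted carbon at nitrogen path. Across the two pairings, the barrier in electronic energy above the separated molecules at ωB97M-V/def2-TZVP//B3LYP-D3(BJ)/def2-SVP in the gas phase of the endo substituted carbon at nitrogen path lies 3.6 kcal/mol below that of the exo substituted carbon at carbon path.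

What do the transition states look like? The charges are IAO charges and the bond orders are of Wiberg's kind, in the IAO basis, at B3LYP-D3(BJ)/def2-SVP. The transition state is early in all four paths. Consider the pairing that joins C1 to C8. In its endo form, C1-C8 has made 23% of its change in bond order at the transition state of the endo substituted carbon at carbon path, and N3-C2 has made 49% of its change in bond order. At the transition state of the endo substituted carbon at carbon path, N3-C2 is further along than C1-C8. In its exo form, C1-C8 has made 25% of its change in bond order at the transition state of the exo substituted carbon at carbon path, and N3-C2 has made 47% of its change in bond order. At the transition state of the exo substituted carbon at carbon path, N3-C2 is further along than C1-C8.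

Then comes the pairing that joins C1 to C2. For the endo form, C1-C2 has made 46% of its change in bond order at the transition state of the endo substituted carbon at nitrogen path, and N3-C8 has made 18% of its change in bond order. At the transition state of the endo substituted carbon at nitrogen path, N3-C8 is less advanced than C1-C2. For the exo form, C1-C2 has made 45% of its change in bond order at the transition state of the exo substituted carbon at nitrogen path, and N3-C8 has made 21% of its change in bond order. At the transition state of the exo substituted carbon at nitrogen path, C1-C2 is further along than N3-C8.

What charges do the reacting atoms carry at these saddle points? At the dipole's nitrogen end, the calculation places the four paths in rising order of the charge on N3 at the transition state: the exo substituted carbon at nitrogen path, -0.29 e, and the endo substituted carbon at nitrogen path, -0.28 e, about the same; the exo substituted carbon at carbon path, -0.24 e, and the endo substituted carbon at carbon path, -0.23 e, about the same. The alkene carbons C2 and C8 come next. The endo substituted carbon at carbon path shows a charge of -0.18 e on C2 at the transition state of the endo substituted carbon at carbon path and a charge of -0.04 e on C8. The exo substituted carbon at carbon path shows a charge of -0.18 e on C2 at the transition state of the exo substituted carbon at carbon path and a charge of -0.04 e on C8. The endo substituted carbon at nitrogen path shows a charge of -0.28 e on C2 at the transition state of the endo substituted carbon at nitrogen path and a charge of 0.07 e on C8. The exo substituted carbon at nitrogen path shows a charge of -0.29 e on C2 at the transition state of the exo substituted carbon at nitrogen path and a charge of 0.08 e on C8.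

The products remain. Both carbon paths end in `C[C@]1([N+](=O)[O-])CN2CCC(=O)N2C1`, the endo substituted carbon at nitrogen path ends in `C[C@]1([N+](=O)[O-])CCN2CCC(=O)N21`, and the exo substituted carbon at nitrogen path ends in `C[C@@]1([N+](=O)[O-])CCN2CCC(=O)N21`. The last two drawings are mirror images, and each path gives both enantiomers of its product. The energies of reaction stand in rising order of the reaction energy in electronic energy between the separate, relaxed molecules of the two sides at ωB97M-V/def2-TZVP//B3LYP-D3(BJ)/def2-SVP in the gas phase: the endo substituted carbon at nitrogen path, -48.4 kcal/mol, and the exo substituted carbon at nitrogen path, -48.4 kcal/mol, about the same; the endo substituted carbon at carbon path, -44.4 kcal/mol, and the exo substituted carbon at carbon path, -44.4 kcal/mol, about the same.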